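The 2-furyl member is `[BH3-:6][NH3+:3].CC(C)(c1ccco1)[CH:8]=[O:4]>>[BH2:6][NH2:3].CC(C)(c1ccco1)[CH2:8][OH:4]`, and the chloro member is `[BH3-:6][NH3+:3].CC(C)(Cl)[CH:8]=[O:4]>>[BH2:6][NH2:3].CC(C)(Cl)[CH2:8][OH:4]`. One class holds both reactions shown: taken from left to right as drawn, either one is a transfer of two hydrogens from an amine borane to a carbonyl group.

Both left-hand sides hold the same amine borane, with B6 bonded to N3, and both hold an aldehyde whose C8 is bonded to a carbon bearing two methyl groups. That amine borane carries a negative formal charge on B6 and a positive one on N3, with H3 on N3 and H6 on B6. Each right-hand side holds a neutral boron-nitrogen molecule, with two hydrogens on B6 and two on N3, and a primary alcohol, with the former H6 on C8 and the former H3 on O4. H3-O4 and H6-C8 are new bonds, H3-N3 and B6-H6 are lost, and C8-O4 drops to a single bond. The one changed group is the fourth substituent on the carbon next to C8: in the 2-furyl member a 2-furyl group, a five-membered ring with one oxygen, attached through a ring carbon next to that oxygen, and in the chloro member a chlorine atom. On both sides of each reaction, one carbon separates this group from C8.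

The four reaction energies are electronic energies, computed for the gas phase; a reaction energy is, for both members, the difference between the separate, relaxed molecules of the two sides, left-hand side subtracted from right-hand side; lower means further towards the negative; at 1.0 kcal/mol or less apart, two reaction energies are too close to call; the four numbers rest on the structures optimised at B3LYP-D3(BJ)/def2-SVP. The reaction energies at B3LYP/def2-SVP are -23.2 kcal/mol (the 2-furyl member) and -25.6 kcal/mol (the chloro member): the chloro member is lower in reaction energy by 2.4 kcal/mol. At B3LYP-D3(BJ)/def2-SVP, -23.9 kcal/mol is computed as the reaction energy of the 2-furyl member, -26.0 kcal/mol as that of the chloro member, so that the chloro member lies 2.1 kcal/mol lower. The difference, the chloro member's reaction energy less the 2-furyl member's, is what a formal exchange would cost or give: the chloro member's reaction forwards together with the 2-furyl member's backwards. Putting B3LYP-D3(BJ)/def2-SVP in place of B3LYP/def2-SVP shifts the 2-furyl member's reaction energy by -0.7 kcal/mol and the chloro member's by -0.4 kcal/mol; the difference between the two changes by 0.3 kcal/mol, from -2.4 kcal/mol to -2.1 kcal/mol. In this class, where 271 pairs of 249 reactions are counted, the median sizes are 0.5 kcal/mol for the shift of a reaction energy and 0.3 kcal/mol for the change of a difference; in eight pairs out of ten the change stays at 0.6 kcal/mol or less; for the 202 pairs that can be ranked at B3LYP/def2-SVP, the ranking at B3LYP-D3(BJ)/def2-SVP is the same in 187, reversed in none and too close to call in 15; this pair was itself counted. On a further pair from this class, the difference at B3LYP-D3(BJ)/def2-SVP can be put equal to the one at B3LYP/def2-SVP, a rule that is off by 0.6 kcal/mol or less eight times out of ten; in 187 of the 202 ranked pairs the lower member stays the same; single reaction energies are shifted more, but less than twice as much: 0.5 kcal/mol against 0.3 kcal/mol in the median; the accuracy of either level is not what these counts test. In this pair the difference changes by 0.3 kcal/mol, within the rule's 0.6 kcal/mol; and the chloro member keeps the lower reaction energy from B3LYP/def2-SVP to B3LYP-D3(BJ)/def2-SVP.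

How often such an estimate holds was counted on some computed cases of the class; for further cases it may hold less often.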